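`[CH:5]#[N+:4][NH-:2].Fc1ccc([C:8]#[CH:7])cc1`

As drawn, C5, C7 and N2 each carry one hydrogen, and C8 carries a para-fluorophenyl ring: `[CH:5]#[N+:4][NH-:2].Fc1ccc([C:8]#[CH:7])cc1>>Fc1ccc(-[c:8]2[nH:2][n:4][cH:5][cH:7]2)cc1`. As drawn, from left to right, this step is a 1,3-dipolar cycloaddition of a nitrile imine to an alkyne. In the nitrile imine, C5 is joined to N4 by a triple bond and N4 is joined to N2 by a single bond; N4 bears a formal positive charge and N2 a formal negative charge. In the alkyne, C7 and C8 share a triple bond, with C7 as the terminal carbon. The bond C5-C7 forms between the hydrogen-bearing carbon of the nitrile imine and the terminal carbon of the alkyne. The bond N2-C8 forms between the terminal nitrogen of the nitrile imine and the carbon that holds the aryl ring. The product contains a five-membered ring running C8, N2, N4, C5, C7 and back to C8, with the aryl ring on the carbon next to N2. In one drawing of that neutral ring, C5-N4 and C7-C8 are double bonds.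

Nothing was optimised in a solvent model: the gas-phase geometries are kept, and the energy in such a model is computed on them as they are; a barrier is counted from the separated molecules; the barriers told here are electronic energies, all at B3LYP-D3(BJ)/def2-SVP. In the gas phase this step's barrier is 5.6 kcal/mol; in a conductor-like polarizable continuum model of acetonitrile it is 8.1 kcal/mol: a change of +2.5 kcal/mol. In the class as counted, 341 steps, the median shift of the barrier is +2.1 kcal/mol; eight of ten lie between +1.3 kcal/mol and +3.1 kcal/mol; this step, itself counted, lies within that span. Where a further step of this class comes in, add 2.1 kcal/mol to the value in the gas phase, and the result estimates that step's barrier in the conductor-like model of acetonitrile, the margin being 1.0 kcal/mol, the farthest that the span runs from its median; the margin speaks of the shift alone and leaves open whether the continuum model is right. For the step at hand, 5.6 kcal/mol plus 2.1 kcal/mol gives 7.7 kcal/mol; in the conductor-like model of acetonitrile the calculation finds 8.1 kcal/mol; the gap, 0.4 kcal/mol, lies inside the margin; the barrier in the gas phase, left as it is, lies 2.5 kcal/mol from the value computed in the conductor-like model of acetonitrile.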